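`[Rh+2:5]<-1<-2<-3<-4(<-[c]5([c]4([c-]1(C)[c]2([c]53C)C)C)C)([O:2]C(=[O:6])C)<-[n:3]1c(cccc1OC)-c1cnc(C(=O)OC)c[cH:4]1`

The organic partner is a pair of linked pyridine rings, held on rhodium Rh5 through the ring nitrogen N3. The ring around N3 carries a methoxy group beside that nitrogen. The other ring carries a methyl ester, and its ring carbon C4, next to the link between the rings, still holds H4. Here is the step:

`[Rh+2:5]<-1<-2<-3<-4(<-[c]5([c]4([c-]1(C)[c]2([c]53C)C)C)C)([O:2]C(=[O:6])C)<-[n:3]1c(cccc1OC)-c1cnc(C(=O)OC)c[cH:4]1>>[Rh+2:5]<-1<-2<-3<-4<-5(<-[c]6([c]2([c]3([c]5([c-]64C)C)C)C)C)(<-[O:2]=C(C)[OH:6])[c:4]2cc(C(=O)OC)ncc2-c2[n:3]1c(OC)ccc2`

How do you read the drawing? An arrow marks a ligand atom that lends electrons to the metal, and neighbouring carbons with arrows are held side-on as one unit. And what else sits on the metal? In the starting complex Rh5 bears pentamethylcyclopentadienyl and acetate. Look at that acetate: O2 sits on Rh5, while its carbonyl oxygen O6 stays free. What happens next? The step is a carbon-hydrogen cleavage at rhodium in which a bound carboxylate takes the hydrogen. As drawn, Rh5-C4 and H4-O6 form, and C4-H4 breaks. You can follow the change in the acetate too: after the step, O2 is the carbonyl oxygen of bound acetic acid, O6 carries the former H4, and a new metallacycle closes through N3 and C4. The energies and coordinates were computed with a neural network potential, OrbMol v2. The whole is a cation with one charge, treated without a counterion. The start is the form with one arm of the carboxylate free, and the cost of reaching it from the chelate is left out.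

Now for a forecast. It was made from the structures, the kind of step and a remark on the starting form, and no number.

The forecaster took the free oxygen O6 lying near H4 as the sign of a concerted cleavage, with cationic rhodium accepting electron density from C4 while O6 removed the proton. It judged the ester-bearing ring electron-poor, with C4 opposite the ring nitrogen, which made H4 fairly acidic and only slightly weakened the carbon's donation to the metal. It then reasoned that the methoxy group beside N3 pressed against the methylated ring, and that this strain would grow as the two rings flattened into the metallacycle, raising both the barrier and the end energy a little. It allowed the start some stabilisation from a contact between C4-H4 and the acetate, and it settled on a moderate barrier. Acetic acid left on the metal through its carbonyl oxygen struck it as a weak ligand, and it called the step mildly uphill. It pictured a late saddle point, with the bond from Rh5 to C4 almost formed and C4-H4 well stretched.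

What did the calculation find? OrbMol v2 approximates ωB97M-V/def2-TZVPD, and a small network taught at this level on similar steps corrected its electronic energies. Zero-point energy is missing from the electronic energies, and a hydrogen moves in this step. Barriers count from the starting form, in gas-phase electronic energy. The computation yields an activation barrier of 7.6 kcal/mol. One initial conformer stands behind the barrier. The guess for the barrier, 16.0 kcal/mol, lay 8.4 kcal/mol too high.

Where does the step end? The end lies 9.6 kcal/mol below the start, and that leaves 17.2 kcal/mol for the reverse step. On the end minus the start the forecaster offered 4.0 kcal/mol, which is 13.6 kcal/mol too high.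

And the saddle point? Before the step Rh5-C4 is 2.72 Å, at the saddle point 2.25 Å, after the step 2.03 Å. On Rh5-C4 in the transition structure the forecaster named 2.19 Å, which is 0.06 Å too short. C4-H4 is 1.09 Å before the step and 1.33 Å in the transition structure. The guess of 1.34 Å for C4-H4 in the transition state lay 0.01 Å too long. H4-O6 is 1.33 Å at the transition state and 0.98 Å after the step. At the transition state the angle C4-H4-O6 comes to 161°. Rh5-O2 comes to 2.10 Å at the saddle, against 2.03 Å before the step and 2.17 Å after the step. The angle O2-Rh5-C4 measures 102° in the transition state. The angle N3-Rh5-C4 runs from 77° at the saddle point to 78° after the step.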